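The bonds at issue in `[C:6](C(C)(C)COc1ncc(cn1)-c1ccc(N)cc1C)([O-:2])=O.C(=C)[CH2:7][Br:8]>>C(=C)[CH2:7][O:2][C:6](=O)C(COc1ncc(-c2c(C)cc(N)cc2)cn1)(C)C.[Br-:8]` are O2-C7, which forms, and C7-Br8, which breaks. The drawing shows an SN2 attack on an alkyl halide by a carboxylate. A careful reader starts by asking what sits on the reacting atoms. O2 is one of the two oxygens on C6, and it carries the formal negative charge as drawn. C6 is bonded to a carbon with two methyl groups, and that carbon also bears a methylene group linked through oxygen to a ring with two nitrogens. This ring is joined to a second ring, which has an amino group and a methyl group. C7 is a methylene carbon carrying Br8 and a vinyl group, and the double bond of that vinyl group is drawn on both sides of the reaction. The formal negative charge stands on O2 on the left and on Br8 on the right.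

A drawing fixes which atoms change partners and leaves several matters open. How long are the two reacting bonds at the transition state? How much bonding do they have there? Does charge pass from one partner to the other? How high is the barrier?

Each length needs a reference. The breaking bond has a C7-Br8 distance of 1.99 Å at the path's start, and the forming bond has O2-C7 measuring 1.45 Å at the path's product end. The calculation finds 2.13 Å for O2-C7 and 2.40 Å for C7-Br8 at the transition state.

Lengths alone leave the bonding unmeasured. Here, GFN2-xTB provided charges and Wiberg bond orders. The two reacting bonds come out with an O2-C7 bond order of 0.25 at the saddle and a C7-Br8 bond order of 0.52. O2 is also bonded to C6, and that bond needs a look of its own. The computed structure has a C6-O2 bond order of 1.41.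

Which partner gives electrons? The substrate has given up charge at the transition state, and the allyl bromide has taken up charge at the saddle point.

The height of the barrier remains to be settled, and none of the structures can supply it. Both energies and geometries rest on the neural network potential OrbMol v2. The energy that answers this question uses the setting: gas-phase free energy (1 atm, 298 K, low modes treated after Grimme), with barriers measured from the complex of both partners, if nothing else is said. The step comes out with a barrier of 12.4 kcal/mol. The path was followed from a single starting conformer. The potential stands in for ωB97M-V with def2-TZVPD.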